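In the open-chain reactant `C/[CH:2]=[C:8](N)\[C:1](O)=[CH:9]/N`, four labelled carbons lie in a row: C2, C8, C1 and C9. C2 is a terminal alkene carbon that bears a methyl group and one hydrogen. Its neighbour C8 bears an amino group, C1 bears a hydroxyl group, and C9, at the other terminus, bears an amino group and one hydrogen. As drawn, double bonds join C2 to C8 and C1 to C9, and a single bond links C8 to C1. The product `C[C@H:2]1[C@H:9](N)[C:1](O)=[C:8]1N` is a four-membered carbocycle, so the two termini must be joined. The bond C9-C2 forms. C8-C2 drops to a single bond, and so does C1-C9. C1-C8 rises to a double bond. C2 and C9 become stereocentres of the product, each keeping its substituent. At the saddle point the reacting atoms form a ring of four atoms, made up of C2, C8, C1 and C9.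

The structures pose two questions. How high does the saddle point of this closure stand above the open chain? And by how much does that number move when the level of theory is changed while the structures are kept? The convention comes before any energy: the level is B3LYP-D3(BJ)/def2-SVP in the gas phase and the energies are given in electronic energy, unless something else is named; a barrier is counted from the minimum at the reactant end of the path.

On the height of the closure, the calculation gives a barrier for each of three descriptions: with the saddle point and the minima on both sides kept as optimised at B3LYP-D3(BJ)/def2-SVP, the barrier in electronic energy above the minimum at the reactant end of the path in the gas phase comes to 52.2 kcal/mol at M06-2X/def2-TZVP, 50.2 kcal/mol at ωB97M-V/def2-TZVP and 47.6 kcal/mol at B3LYP-D3(BJ)/def2-SVP.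

The reaction energies belong in a paragraph of their own. For the geometry's own level the calculation gives a reaction energy of 12.4 kcal/mol in electronic energy between the minima at the two ends of the path at B3LYP-D3(BJ)/def2-SVP in the gas phase. The next functional in the series gives a reaction energy of 10.5 kcal/mol in electronic energy between the minima at the two ends of the path at M06-2X/def2-TZVP//B3LYP-D3(BJ)/def2-SVP in the gas phase. The remaining functional gives a reaction energy of 8.3 kcal/mol in electronic energy between the minima at the two ends of the path at ωB97M-V/def2-TZVP//B3LYP-D3(BJ)/def2-SVP in the gas phase.

There remains the movement of the barrier against the geometry's own level, taken in the same order of functionals. According to the calculation, going from B3LYP-D3(BJ)/def2-SVP to M06-2X/def2-TZVP//B3LYP-D3(BJ)/def2-SVP, in electronic energy in the gas phase, raises the barrier, counted from the minimum at the reactant end of the path, by 4.6 kcal/mol. For the other functional, the calculation shows that going from B3LYP-D3(BJ)/def2-SVP to ωB97M-V/def2-TZVP//B3LYP-D3(BJ)/def2-SVP, in electronic energy in the gas phase, raises the barrier, counted from the minimum at the reactant end of the path, by 2.6 kcal/mol.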